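`C/[N+:9]([CH2-:3])=[CH:8]\c1ccccc1.Cl[C:4]#[CH:2]`

A phenyl ring sits on C8 of the ylide `[CH2-:3]/[N+:9](C)=[CH:8]/c1ccccc1`, a methyl group sits on the neighbouring N9, and C3 on the other side of N9 is a methylene carbon with the formal negative charge. In the alkyne `[CH:2]#[C:4]Cl`, chlorine sits on C4 and hydrogen on C2. The step as drawn is `C/[N+:9]([CH2-:3])=[CH:8]\c1ccccc1.Cl[C:4]#[CH:2]>>C[N:9]1[CH2:3][C:4](Cl)=[CH:2][C@@H:8]1c1ccccc1`. As drawn, from left to right, this step is a 1,3-dipolar cycloaddition of an azomethine ylide to an alkyne.

In the ylide, N9 has the formal positive charge and is double-bonded to C8. In the alkyne, a triple bond joins C2 and C4. The product `C[N:9]1[CH2:3][C:4](Cl)=[CH:2][C@@H:8]1c1ccccc1` is a single neutral molecule with a ring of five atoms: N9, C3, C4, C2 and C8. Two carbon-carbon bonds are new on the product side: C8-C2 joins the carbon with the phenyl ring to the alkyne carbon with hydrogen, and C3-C4 joins the methylene carbon to the alkyne carbon with chlorine. C8-N9 drops to a single bond. C2-C4 drops to a double bond, which stands in the ring. Both formal charges are gone from the drawing. C8 now carries hydrogen, the phenyl ring, N9 and C2, and it is drawn as a stereocentre of one configuration.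

One set of geometries, optimised at B3LYP-D3(BJ)/def2-SVP, serves both levels; electronic energies in the gas phase are used throughout; reaction energies are differences between the separate, relaxed molecules of the two sides. The reaction energy of this step is -91.2 kcal/mol at B3LYP-D3(BJ)/def2-SVP, -96.7 kcal/mol at ωB97M-V/def2-TZVP: the reaction energy shifts by -5.5 kcal/mol. Over 482 counted steps of this class, the shift has its median at -3.8 kcal/mol; -5.5 kcal/mol to -1.4 kcal/mol holds eight of ten; this step, one of those counted, lies at the lower end of that span. For a further step in this class, take 3.8 kcal/mol off the value at B3LYP-D3(BJ)/def2-SVP, and the result estimates that step's reaction energy at ωB97M-V/def2-TZVP, give or take 2.4 kcal/mol, that span's farthest reach from its median; it is the shift's spread that the margin measures: how near either level comes to the true value is another matter. For this step the rule yields -91.2 kcal/mol less 3.8 kcal/mol, that is -95.0 kcal/mol, against -96.7 kcal/mol at ωB97M-V/def2-TZVP, a gap of 1.7 kcal/mol, inside the margin.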